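Which groups sit on or next to the reacting atoms? The step is drawn as `COC(=O)[C:4]1=[CH:1][C@H:7]2C[C@@H](SC)[C@@H:2]1[O:8][C:5]2=O>>COC(=O)[C:4]1=[CH:2][C@H](SC)C[CH:7]=[CH:1]1.O=[C:5]=[O:8]`.

As drawn, from left to right, this step is a retro-Diels-Alder loss of carbon dioxide from the bicyclic adduct of a 2-pyrone and an alkene.

What stands at the two ends of the bridge? The reactant holds a six-membered carbon ring spanned by a two-atom bridge of O8 and C5. C2 carries one hydrogen and O8. One ring neighbour of C2 is C4, which bears the ester group; the other is the ring carbon that bears the methylthio group. C7 carries one hydrogen and C5, and its ring neighbours are C1 and a methylene carbon. That methylene carbon links C7 to the carbon bearing sulfur. C5 holds a doubly bonded oxygen besides O8. C1 carries one hydrogen and is doubly bonded to C4.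

Which bonds are lost? Two bonds break, C7-C5 and C2-O8. The bridge is released as carbon dioxide, `O=[C:5]=[O:8]`, and O8-C5 rises to a double bond.

What becomes of the carbon ring? C7-C1 rises to a double bond, C4-C2 rises to a double bond, and C1-C4 drops to a single bond. The ring product is `COC(=O)[C:4]1=[CH:2][C@H](SC)C[CH:7]=[CH:1]1`, in which the two double bonds are joined through C1-C4. C2 and C7, stereocentres in the reactant, are each a doubly bonded ring carbon with one hydrogen in this product. The ester group stands on C4, between the two double bonds.

No structure was relaxed in a solvent model: each such model acts on the gas-phase geometries as they are; the barriers told here are electronic energies, all at B3LYP-D3(BJ)/def2-SVP; every barrier is taken from the reactant at its lowest located minimum.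

For this step a barrier of 31.8 kcal/mol in the gas phase stands beside one of 30.7 kcal/mol in a conductor-like polarizable continuum model of toluene; that makes a shift of -1.1 kcal/mol.

Among the steps counted for the class, 400 in all, the shifts centre on a median of -0.9 kcal/mol, with eight of ten inside -1.2 kcal/mol to -0.3 kcal/mol; this step belongs to those counted and lies within that span.

If a further step of this class is in question, its barrier in the gas phase less 0.9 kcal/mol stands for the one in the conductor-like model of toluene, plus or minus 0.6 kcal/mol, the span's greatest distance from the median; what the margin covers is the shift's spread among the counted steps, not a model's error; with 0.6 kcal/mol of margin on 0.9 kcal/mol, eight cases of ten share the sign of the shift, while its size runs from -1.2 kcal/mol to -0.3 kcal/mol.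

This step's barrier by the rule is 31.8 kcal/mol less 0.9 kcal/mol, which is 30.9 kcal/mol; in the conductor-like model of toluene the calculation finds 30.7 kcal/mol, so that 0.2 kcal/mol lies between the two, inside the margin; without the 0.9 kcal/mol of the rule the gap is 1.1 kcal/mol.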